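Start with what you can read off the drawing, and take the alkene `C/[CH:5]=[CH:10]/Cl`: C5 carries a methyl group, C10 carries a chlorine, and a double bond joins the two carbons. Its partner is `CC(C)[C:4](=[O:2])[O:6][OH:1]`: C4 carries an isopropyl group and the carbonyl oxygen O2, and a chain runs from C4 through O6 to O1, which holds H1. Now put labels on the whole change: `C/[CH:5]=[CH:10]/Cl.CC(C)[C:4](=[O:2])[O:6][OH:1]>>C[C@H:5]1[C@H:10](Cl)[O:1]1.CC(C)[C:4]([OH:2])=[O:6]`. As drawn, from left to right, this step is an epoxidation of an alkene by a peracid (the Prilezhaev reaction).

What must happen to the atoms? O1 ends up bonded to both alkene carbons, so C5-O1 and C10-O1 form, and a three-membered ring closes. C5-C10 drops to a single bond. And the hydrogen? O1-H1 breaks and H1-O2 forms. O1-O6 breaks as well. In the acid that remains, O6-C4 rises to a double bond and C4-O2 drops to a single bond.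

The saddle point and the minima on both sides were optimised at B3LYP-D3(BJ)/def2-SVP, and every other level here is a single point on those structures. So what can you ask? How high is the barrier, how large is the reaction energy, and how far do these numbers differ from level to level?

The setting, unless another is named: electronic energy, B3LYP-D3(BJ)/def2-SVP, the gas phase, with a barrier measured from the separated molecules. The calculation finds a barrier of 14.1 kcal/mol in electronic energy above the separated molecules at B3LYP-D3(BJ)/def2-SVP in the gas phase. For the reaction as a whole, it has a -49.6 kcal/mol reaction energy in electronic energy between the separate, relaxed molecules of the two sides at B3LYP-D3(BJ)/def2-SVP in the gas phase.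

Now change the functional and keep the basis set. What comes out? This time the computed step has a barrier of 17.7 kcal/mol in electronic energy above the separated molecules at PBE0-D3(BJ)/def2-SVP//B3LYP-D3(BJ)/def2-SVP in the gas phase. The two sides stand apart by a -54.8 kcal/mol reaction energy in electronic energy between the separate, relaxed molecules of the two sides at PBE0-D3(BJ)/def2-SVP//B3LYP-D3(BJ)/def2-SVP in the gas phase. In electronic energy in the gas phase, the change from B3LYP-D3(BJ)/def2-SVP to PBE0-D3(BJ)/def2-SVP//B3LYP-D3(BJ)/def2-SVP raises the barrier, counted from the separated molecules, by 3.6 kcal/mol.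

Stay with that functional and change only the basis set. The computed step now has a barrier of 19.2 kcal/mol in electronic energy above the separated molecules at PBE0-D3(BJ)/def2-TZVP//B3LYP-D3(BJ)/def2-SVP in the gas phase, and the whole reaction comes with a -51.7 kcal/mol reaction energy in electronic energy between the separate, relaxed molecules of the two sides at PBE0-D3(BJ)/def2-TZVP//B3LYP-D3(BJ)/def2-SVP in the gas phase. In electronic energy in the gas phase, the change from B3LYP-D3(BJ)/def2-SVP to PBE0-D3(BJ)/def2-TZVP//B3LYP-D3(BJ)/def2-SVP raises the barrier, counted from the separated molecules, by 5.1 kcal/mol.

And the remaining level, ωB97X-D/6-311+G(d,p)? Here the calculation assigns the step a barrier of 23.7 kcal/mol in electronic energy above the separated molecules at ωB97X-D/6-311+G(d,p)//B3LYP-D3(BJ)/def2-SVP in the gas phase. The reaction as a whole carries a -53.9 kcal/mol reaction energy in electronic energy between the separate, relaxed molecules of the two sides at ωB97X-D/6-311+G(d,p)//B3LYP-D3(BJ)/def2-SVP in the gas phase. In electronic energy in the gas phase, the change from B3LYP-D3(BJ)/def2-SVP to ωB97X-D/6-311+G(d,p)//B3LYP-D3(BJ)/def2-SVP raises the barrier, counted from the separated molecules, by 9.6 kcal/mol.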